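`C=[CH:3][N:8](N)[C:7](=C)[OH:2]`

The ring of the reacting atoms at the saddle point of this step has four members, C3, N8, C7 and O2, and the step is drawn as `C=[CH:3][N:8](N)[C:7](=C)[OH:2]>>C=[CH:3][OH:2].C=[C:7]=[N:8]N`. The steps classed with this one are steps that start from one molecule, taken from two public data sets and computed anew; they share one pattern of bonds with it: a carbon-oxygen bond forms, a carbon-nitrogen bond breaks, a carbon-oxygen bond breaks and a carbon-nitrogen single bond becomes a double bond. The class takes in which changing bonds share an atom and leaves out all else in a structure; in size the members go up to 10 non-hydrogen atoms.

The reactant `C=[CH:3][N:8](N)[C:7](=C)[OH:2]` is built around N8, a nitrogen atom with three neighbours: C3, C7 and the nitrogen of an amino group. C3 is the inner carbon of a vinyl group and carries one hydrogen. C7 is the hydroxyl-bearing carbon of an enol unit, with a double bond to a terminal methylene and a single bond to O2. O2 carries one hydrogen, and it is linked to C3 only through C7 and N8. Four bonds between these atoms change, one of them by order. C3-O2 forms. N8-C3 breaks. C7-O2 breaks. N8-C7 rises to a double bond. Each of the four reacting atoms stands in two of these changes. One molecule gives two. C3 now bears the hydroxyl oxygen in vinyl alcohol, `C=CO`. C7 now bears two double bonds in `C=[C:7]=[N:8]N`, one to its methylene and one to N8, and N8 has two neighbours, C7 and the amino nitrogen.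

Both barriers count from the minimum at the reactant end of the path, at B3LYP-D3(BJ)/def2-SVP in the gas phase, with geometries and harmonic frequencies of that level; in this class one molecule passes through the saddle point. Zero-point energy is what a molecule's vibrations keep at absolute zero; a barrier takes in its change from starting point to saddle point. With zero-point energy the barrier of this step reads 82.8 kcal/mol, in electronic energy 85.9 kcal/mol: they differ by the correction, -3.1 kcal/mol. 134 of this class's steps give a median correction of -3.2 kcal/mol; their middle four fifths span -4.0 kcal/mol to -2.3 kcal/mol; the step told here lies inside that range. The rule to carry over: electronic barrier less 3.2 kcal/mol gives the barrier with zero-point energy, within 0.9 kcal/mol for at least four in five counted steps. Tried on this step: 85.9 kcal/mol with 3.2 kcal/mol taken off comes to 82.7 kcal/mol; the calculation gives 82.8 kcal/mol: 0.1 kcal/mol off, inside the margin.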